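The bonds to be made and broken can be read off the drawing: `CS[C:4](=[S:5])[O:7][C@@H:8]1C(=O)CCC[CH2:9]1>>CS[C:4]([SH:5])=[O:7].O=C1CCC[CH:9]=[CH:8]1`. The step drawn here, read from left to right, is a Chugaev elimination. One bond has to be made, H9-S5, and two have to be broken, H9-C9 and C8-O7.

The one molecule on the left, `CS[C:4](=[S:5])[O:7][C@H:8]1[CH2:9]CCCC1=O`, is a cyclohexanone with a xanthate group on a ring carbon next to the ketone carbon. That ring carbon is C8, a stereocentre as drawn. Besides its two ring bonds, it bears O7 and one hydrogen. O7 links C8 to C4, the central carbon of the xanthate group. C4 holds O7 by a single bond and S5 by a double bond, and its third bond goes to a sulfur that bears a methyl group. That methylthio group stays on C4 throughout. C9 is the other ring neighbour of C8, a methylene carbon that holds H9 and one further hydrogen. The ketone group has no labelled atom, and none of its bonds is among those that change.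

At the saddle point, H9, S5, C4, O7, C8 and C9 form a ring of six atoms. Two molecules stand on the right. In `O=C1[CH:8]=[CH:9]CCC1`, a cyclohexenone, C9-C8 rises to a double bond next to the ketone carbon, and C8 and C9 each bear one hydrogen. In `CS[C:4](=[O:7])[SH:5]`, O7-C4 rises to a double bond, C4-S5 drops to a single bond, and S5 now bears the former H9.

Counted from the reactant at its lowest located minimum; in this class one molecule passes through the saddle point; all at B3LYP-D3(BJ)/def2-SVP in the gas phase, the geometries and harmonic frequencies too. Added here is the change in zero-point energy, the energy that a molecule's vibrations keep even at absolute zero. The barrier goes from 37.7 kcal/mol in electronic energy to 33.5 kcal/mol with zero-point energy: by -4.2 kcal/mol. Over 109 counted reactions of the class: a median of -4.5 kcal/mol, -5.2 kcal/mol to -3.6 kcal/mol for four in five. Among these reactions a correction of -4.5 kcal/mol brought the electronic barrier to the one with zero-point energy, within a margin of 0.9 kcal/mol, in at least four cases in five. What the median correction gives here, 33.2 kcal/mol, misses the computed 33.5 kcal/mol by 0.3 kcal/mol: inside the margin.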